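Start with the groups at the reacting atoms, and read them off the reaction as drawn: `C=C/[CH:1]=[N+:2](/C)[O-:9].C1COC([C:3]#[N:5])O1>>C=C[C@@H:1]1[N:2](C)[O:9][C:3](C2OCCO2)=[N:5]1`. As drawn, from left to right, this step is a 1,3-dipolar cycloaddition of a nitrone to a nitrile. What sits on the nitrone? C1 carries a hydrogen and a vinyl group, and it is double-bonded to N2. N2 carries a methyl group and O9, with a formal plus charge on N2 and a formal minus charge on O9. And the nitrile? Its carbon, C3, is triply bonded to N5 and single-bonded to a dioxolane ring, at the ring carbon between the two ring oxygens. Which bonds change? You need two new bonds: C1-N5 forms and O9-C3 forms. C1-N2 drops to a single bond. N5-C3, a triple bond in the nitrile, stands as a double bond in the product. What is new in the product? A neutral five-membered ring of C1, N2, O9, C3 and N5. C1 is now a stereocentre bearing N2, N5, hydrogen and the vinyl group, and C3 bears O9, N5 and the dioxolane ring. The geometries come from B3LYP-D3(BJ)/def2-SVP; the barriers, electronic energies in the gas phase, count from the separated molecules. -1.8 kcal/mol: by so much this step's barrier moves from M06-2X/def2-TZVP, 13.6 kcal/mol, to ωB97M-V/def2-TZVP, 11.8 kcal/mol. Among the 55 steps of its class computed alike the median move is -1.4 kcal/mol; between -1.9 kcal/mol and -0.9 kcal/mol lie eight of ten: this step lies inside that span. The barrier at ωB97M-V/def2-TZVP of a next step computed alike is estimated by its barrier at M06-2X/def2-TZVP with the class's median added, give or take 0.5 kcal/mol: eight of ten or more of the counted steps lay inside. If nothing is added, this step's barrier at M06-2X/def2-TZVP is 1.8 kcal/mol off the one at ωB97M-V/def2-TZVP; with the median added the sum reads 12.2 kcal/mol and misses by 0.4 kcal/mol: within the allowance. This step is one of the 55 steps counted.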